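Trace the reaction below along its computed path, from the open chain to the ring, and state where the transition state lies and how high the path climbs.

The reactant end of the path holds the open chain, and the reaction as drawn is `CC(C)[C:10](/[CH:6]=[CH:3]\[CH:8]=[CH:7]/[C:5](C)=[CH2:1])=[CH2:4]>>CC(C)/[C:10]1=[CH:6]/[CH:3]=[CH:8]\[CH:7]=[C:5](\C)[CH2:1][CH2:4]1`. The chain is a row of eight carbons, in the order C1, C5, C7, C8, C3, C6, C10, C4, with four double bonds that alternate with three single bonds. The two ends, C1 and C4, are methylene carbons. C5 bears a methyl group and C10 an isopropyl group.

As drawn, from left to right, this step is an 8 pi electrocyclic ring closure of an octatetraene. The overall barrier would be counted from the lowest conformer of the tetraene; the reactant end of the computed path is a coiled form of the chain that lies above that conformer, so a height counted from that end is smaller and is not the overall barrier of the reaction.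

The product as drawn is a ring of eight carbons with three double bonds, a methyl group and an isopropyl group. The new bond is C1-C4. C1-C5, C7-C8, C3-C6 and C10-C4 each drop to a single bond. C5-C7, C8-C3 and C6-C10 each rise to a double bond. In the ring the double bonds therefore stand where the chain had single bonds.

The path is followed through energies and bond orders. The level is B3LYP-D3(BJ)/def2-SVP in the gas phase, the energies are given in electronic energy and a barrier is counted from the minimum at the reactant end of the path, unless something else is named. The bond orders are of Wiberg's kind, in the IAO basis.

The bond to look at along the path is C1-C4, between the two methylene carbons. 2% into the stretch of the path in which the bonds change, the electronic energy at B3LYP-D3(BJ)/def2-SVP in the gas phase stands at 0.5 kcal/mol above the minimum at the reactant end of the path; C1-C4 is 2.71 Å long (bond order 0.10).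

Where does the transition state lie? The transition state lies at 38% of the stretch of the path in which the bonds change. What are the energy and the length of C1-C4 there? 38% into the stretch of the path in which the bonds change, the electronic energy at B3LYP-D3(BJ)/def2-SVP in the gas phase stands at 1.8 kcal/mol above the minimum at the reactant end of the path; C1-C4 is 2.33 Å long (bond order 0.29).

How high does the path climb from its reactant end? The calculation gives a 1.8 kcal/mol barrier above the minimum at the reactant end of the path, in electronic energy at B3LYP-D3(BJ)/def2-SVP in the gas phase. Beside that value stands a 5.9 kcal/mol barrier above the minimum at the reactant end of the path, in electronic energy at ωB97M-V/def2-TZVP//B3LYP-D3(BJ)/def2-SVP in the gas phase.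

How far has the forming bond C1-C4 come at the transition state? At the transition state the forming bond stands at 27% of its change in bond order; under 40% counts as early and over 60% as late, so it is early; the per cent of the stretch measures something else, the place on the way. The path runs in one stage.

At what point of the stretch has C1-C4 reached half of its change? C1-C4 reaches half of its change at 56% of the stretch of the path in which the bonds change.

C1-C4 is again the bond to look at. 100% into the stretch of the path in which the bonds change, the electronic energy at B3LYP-D3(BJ)/def2-SVP in the gas phase stands at 15.9 kcal/mol below the minimum at the reactant end of the path; C1-C4 is 1.65 Å long (bond order 0.91). At 100% of that stretch the path is not yet at its end: the energy there lies 5.0 kcal/mol above the minimum at the product end of the path. The calculation finds a reaction energy that comes to -20.9 kcal/mol between the minima at the two ends of the path, in electronic energy at B3LYP-D3(BJ)/def2-SVP in the gas phase.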